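`CC[C:7]#[N+:5][CH2-:3].CC(=O)O[CH:8]=[CH2:9]>>CC[C:7]1=[N:5][CH2:3][CH2:9][C@H:8]1OC(C)=O`

`CC[C:7]#[N+:5][CH2-:3].FC(F)(F)[CH:8]=[CH2:9]>>CC[C:7]1=[N:5][CH2:3][CH2:9][C@@H:8]1C(F)(F)F`

One class holds both reactions shown: taken from left to right as drawn, either one is a 1,3-dipolar cycloaddition of a nitrile ylide to an alkene.

The two structures differ at one position: the group on C8 is acetoxy in the acetoxy member and trifluoromethyl in the trifluoromethyl member. The left-hand side of each reaction holds two separate molecules. One is the same nitrile ylide in both members, a chain of C3, N5 and C7 with a methylene end at C3 bearing a formal negative charge, a formal positive charge on N5, a triple bond from N5 to C7, and an ethyl group on C7. The other is the alkene, with its double bond between C8 and C9; C9 is the terminal methylene carbon. The right-hand side of each reaction is one neutral molecule containing a five-membered ring with a carbon-nitrogen double bond. In it, C7-C8 and C3-C9 are new bonds, and they close the ring through C7, N5, C3, C9 and C8. C8-C9 drops to a single bond; the triple bond of the ylide and the two formal charges are gone. The changed group sits directly on C8, an atom whose bonds change, on each side of the reaction; on the right-hand side C8 is a ring carbon bonded to C7 and C9. In the acetoxy member an oxygen atom joins the group to C8, in the trifluoromethyl member a carbon atom.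

The four reaction energies are electronic energies, computed at B3LYP-D3(BJ)/def2-SVP; for both members the reaction energy is taken between the separate, relaxed molecules of the two sides, right-hand side less left-hand side; two reaction energies within 1.0 kcal/mol of each other are too close to call; otherwise the more negative one is named as the lower; the same structures, those optimised in the gas phase, are used in both media.

The acetoxy member's reaction energy in the gas phase amounts to -72.1 kcal/mol, the trifluoromethyl member's to -75.8 kcal/mol; the trifluoromethyl member's reaction energy is the lower of the two, by 3.7 kcal/mol.

Taken in a conductor-like polarizable continuum model of acetonitrile, the reaction energy is -71.7 kcal/mol in the acetoxy member's case and -75.1 kcal/mol in the trifluoromethyl member's: a difference of 3.4 kcal/mol, and the trifluoromethyl member lies lower.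

Run the trifluoromethyl member's reaction forwards and the acetoxy member's backwards, on paper: the energy of that exchange is the trifluoromethyl member's reaction energy less the acetoxy member's.

As the medium changes, the acetoxy member's reaction energy shifts by +0.4 kcal/mol, the trifluoromethyl member's by +0.7 kcal/mol; the difference between the two changes by 0.3 kcal/mol, from -3.7 kcal/mol to -3.4 kcal/mol.

The count for this class covers 328 pairs built from 315 reactions: signs aside, the median is 0.5 kcal/mol for a reaction energy's shift and 0.4 kcal/mol for a difference's change, and 0.7 kcal/mol bounds the change in eight pairs out of ten; ranking is possible in the gas phase for 225 pairs: in the conductor-like model of acetonitrile the ranking comes out the same in 216, opposite in none, too close to call in 9; this pair was itself counted for the class.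

For a pair of the class that was not counted, take the difference as it stands in the gas phase and use that value in the conductor-like model of acetonitrile: eight pairs out of ten stay within 0.7 kcal/mol; of the 225 ranked pairs the ranking survives in 216; single reaction energies are shifted more, but less than twice as much: 0.5 kcal/mol against 0.4 kcal/mol in the median; what is measured is the change of medium, not the error of the continuum model.

Carried over unchanged, this pair's difference would be off by 0.3 kcal/mol, within the 0.7 kcal/mol allowed; in the gas phase as in the conductor-like model of acetonitrile, the lower reaction energy belongs to the trifluoromethyl member.

How often such an estimate holds was counted on some computed cases of the class; for further cases it may hold less often.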